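`CC(C)(C)[C:6](=[O:1])[N-:4][N+:2]#[C:7]C#N`

A: One bond has to be made, C7-O1, and none is drawn as breaking. The reaction as drawn is `CC(C)(C)[C:6](=[O:1])[N-:4][N+:2]#[C:7]C#N>>CC(C)(C)[c:6]1[o:1][c:7](C#N)[n:2][n:4]1`.

B: Walk me through the left side, atom by atom.

A: On the left stands `CC(C)(C)[C:6](=[O:1])[N-:4][N+:2]#[C:7]C#N`. The tert-butyl group is attached to C6, which carries O1 as a carbonyl oxygen and is bonded to N4. N4 bears the formal negative charge and is bonded to N2. N2 bears the formal positive charge and is triple-bonded to C7, and C7 carries the cyano group.

B: So O1 and C7 stand at the two ends of a chain of five atoms: O1, C6, N4, N2, C7. C7-O1 closes a ring.

A: Yes. The right side is `CC(C)(C)c1nnc(C#N)o1`, with a five-membered ring that contains one oxygen and two adjacent nitrogens, and with the tert-butyl group and the cyano group on its two carbons.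

A: As drawn, from left to right, this step is a ring closure of an N-acyl nitrile imine to a 1,3,4-oxadiazole.

B: The drawing changes other bonds as well. Name a few.

A: For these bonds, the bond orders are of Wiberg's kind, in the IAO basis. N4-C6, a single bond on the left, gains double-bond character in the ring. C6-O1, a double bond on the left, drops to a single bond. C7-N2 is a triple bond on the left and lies in the ring on the right.

B: Then follow the path, and state the energy convention.

A: Unless something else is named, an energy here is an electronic energy at B3LYP-D3(BJ)/def2-SVP in the gas phase and a barrier is counted from the minimum at the reactant end of the path. The path runs in one stage. The bond to look at is C7-O1. Once 1% of the stretch of the path in which the bonds change lies behind, the electronic energy at B3LYP-D3(BJ)/def2-SVP in the gas phase has come to 7.1 kcal/mol above the minimum at the reactant end of the path; C7-O1 measures 2.56 Å (bond order 0.10).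

B: Where does the transition state lie?

A: 31% of the stretch of the path in which the bonds change lies before the transition state.

B: And how far has the bond change come at that point?

A: Judged by how far the bond change has come at the transition state, 18% (under 40% early, over 60% late), the transition state is early; the per cent of the stretch says where it lies on the way, which is another measure.

B: How high is the barrier?

A: The calculation gives a barrier of 8.7 kcal/mol at B3LYP-D3(BJ)/def2-SVP in the gas phase, in electronic energy, above the minimum at the reactant end of the path. Beside it stands a barrier of 5.8 kcal/mol at ωB97M-V/def2-TZVP//B3LYP-D3(BJ)/def2-SVP in the gas phase, in electronic energy, above the minimum at the reactant end of the path.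

B: Stay with C7-O1 and go on along the path.

A: Once 52% of the stretch of the path in which the bonds change lies behind, the electronic energy at B3LYP-D3(BJ)/def2-SVP in the gas phase has come to 6.9 kcal/mol above the minimum at the reactant end of the path; C7-O1 measures 2.02 Å (bond order 0.43). The path goes on beyond the point at 52% of that stretch: the energy there is still 36.4 kcal/mol above the minimum at the product end of the path. The step carries a -29.5 kcal/mol reaction energy at B3LYP-D3(BJ)/def2-SVP in the gas phase, in electronic energy, between the minima at the two ends of the path.

B: Where does C7-O1 reach the midpoint of its change?

A: C7-O1 reaches half of its change at 62% of the stretch of the path in which the bonds change. This step's reaction energy is better taken from ωB97M-V/def2-TZVP, which on the same geometries gives -44.4 kcal/mol.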